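`[CH2:1]=[S+:7][O-:9].C/[CH:2]=[CH:6]\c1cccc([N+](=O)[O-])c1>>C[C@H:2]1[O:9][S:7][CH2:1][C@H:6]1c1cccc([N+](=O)[O-])c1`

`[CH2:1]=[S+:7][O-:9].C/[CH:2]=[CH:6]\CO>>C[C@@H:2]1[O:9][S:7][CH2:1][C@@H:6]1CO`

Each of the two reactions drawn here, read from left to right, is a 1,3-dipolar cycloaddition of a sulfine (a thiocarbonyl oxide) to an alkene.

Common to the 3-nitrophenyl member and the hydroxymethyl member are the sulfine and the core of the alkene. In the sulfine, the methylene carbon C1 is double-bonded to S7, which carries a positive formal charge and is bonded to O9, which carries a negative formal charge. The alkene in each member has a double bond between C2 and C6, with one hydrogen on each of these carbons and a methyl group on C2. That methyl group and the group on C6 stand cis across the double bond. Two new bonds form: C1-C6 joins the methylene end of the sulfine to the alkene, and O9-C2 joins its oxygen end to the carbon bearing the methyl group. No bond breaks as drawn. C1-S7 drops to a single bond, and C6-C2 drops to a single bond. S7-O9 is drawn as a single bond on both sides. The one group that is changed sits on C6, an atom that gains a bond. In the 3-nitrophenyl member, C6 carries a benzene ring with a nitro group at the meta position. In the hydroxymethyl member, C6 carries a methylene group bearing a hydroxyl group. Each product is a saturated five-membered ring with no formal charges, running S7, O9, C2, C6, C1, with the methyl group on C2 and the changed group on C6.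

One set of geometries, from B3LYP-D3(BJ)/def2-SVP, serves both levels; the barriers are given in electronic energy, in the gas phase; no lower barrier is named where the two lie within 1.0 kcal/mol; either member's barrier starts from the separated molecules. The barriers at B3LYP/def2-SVP are 17.9 kcal/mol for the 3-nitrophenyl member and 15.4 kcal/mol for the hydroxymethyl member; the hydroxymethyl member's is the lower by 2.5 kcal/mol. At B3LYP-D3(BJ)/def2-SVP the barrier is 8.4 kcal/mol for the 3-nitrophenyl member and 7.3 kcal/mol for the hydroxymethyl member; the gap is 1.1 kcal/mol, and the lower barrier is the hydroxymethyl member's. The barriers move by -9.5 kcal/mol for the 3-nitrophenyl member and by -8.1 kcal/mol for the hydroxymethyl member between B3LYP/def2-SVP and B3LYP-D3(BJ)/def2-SVP; with its sign, as the hydroxymethyl member's barrier less the 3-nitrophenyl member's, the gap reads -2.5 kcal/mol and then -1.1 kcal/mol: a move of 1.4 kcal/mol. For the 450 pairs counted in this class, which 356 reactions make up, 10.1 kcal/mol is the median size of a barrier's move and 0.6 kcal/mol that of a gap's; eight of ten gaps move by 1.1 kcal/mol or less; of the 294 pairs whose gap is called at B3LYP/def2-SVP, the order at B3LYP-D3(BJ)/def2-SVP is the same in 256, the reverse in none and too close to call in 38; the class's count takes in this pair too. If a further pair of this class is in question, the gap at B3LYP/def2-SVP carries over to B3LYP-D3(BJ)/def2-SVP as it is, within 1.1 kcal/mol in eight cases of ten; a single barrier is another matter: its median move, 10.1 kcal/mol, is at least twice the gap's, 0.6 kcal/mol; these numbers leave aside how near either level comes to the truth. Worked on this pair: a move of 1.4 kcal/mol, beyond the allowance of 1.1 kcal/mol; and the order stands: the lower barrier is the hydroxymethyl member's at B3LYP/def2-SVP and at B3LYP-D3(BJ)/def2-SVP.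

How often such an estimate holds was counted on some computed cases of the class; for further cases it may hold less often.

A basis as small as def2-SVP describes oxidised sulfur poorly. B3LYP-D3(BJ)/def2-SVP puts the barriers too low: on the same geometries ωB97M-V/def2-TZVP gives 19.5 kcal/mol for the 3-nitrophenyl member and 16.8 kcal/mol for the hydroxymethyl member.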